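Look first at what sits on the reacting atoms. On one side you have `O=C1CC[N+:6](=[CH2:8])[N-:3]1`, a ring with a carbonyl group in it. N3 carries the formal negative charge and stands directly beside the carbonyl carbon. N6 carries the formal positive charge and holds C8 outside the ring by a double bond, and C8 bears two hydrogens. On the other side you have `CC[C:2]#[C:4]C`, an internal alkyne: C2 bears an ethyl group and C4 a methyl group.

What can these two do? C8 and N3 are the two ends that add across the triple bond, and the alkyne can come in with either orientation. One orientation is drawn here: `O=C1CC[N+:6](=[CH2:8])[N-:3]1.CC[C:2]#[C:4]C>>CC[C:2]1=[C:4](C)[CH2:8][N:6]2CCC(=O)[N:3]21`. On path 1, C8-C4 forms and N3-C2 forms. The methyl group then stands on the carbon bound to C8, the ethyl group on the carbon bound to N3. The other orientation is drawn here: `O=C1CC[N+:6](=[CH2:8])[N-:3]1.CC[C:2]#[C:4]C>>CC[C:2]1=[C:4](C)[N:3]2C(=O)CC[N:6]2[CH2:8]1`. On path 2, C8-C2 forms and N3-C4 forms. The ethyl group now stands on the carbon bound to C8, the methyl group on the carbon bound to N3. Each path makes two new bonds and closes a new ring across N3 and N6. In both drawn products C8-N6 drops to a single bond, and the two alkyne carbons stay joined by a double bond.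

What would you expect from the structures alone? The forecaster reasoned that methyl and ethyl were weak donors of similar strength. It reasoned that the frontier-orbital match should be practically the same for both orientations. The forecaster judged that the exposed C8 would be easier to approach than N3 in its ring beside the carbonyl group. It thought that the ethyl group should prefer to sit over C8, and that the penalty for one extra methylene group would be small. The forecaster expected that the two barriers would be essentially the same, with path 2 marginally lower.

Unless the sentence names something else, read every energy as electronic energy at ωB97M-V/def2-TZVP on geometries from B3LYP-D3(BJ)/def2-SVP in the gas phase and every barrier as measured from the separated molecules. The blind forecast that the two barriers would come out about the same holds: the barrier in electronic energy above the separated molecules at ωB97M-V/def2-TZVP//B3LYP-D3(BJ)/def2-SVP in the gas phase on path 1, 11.3 kcal/mol, and that on path 2, 10.9 kcal/mol, are about the same.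

Now follow each path to its saddle point. By bond order is meant the Wiberg bond order in the IAO basis, by charge the IAO charge, at B3LYP-D3(BJ)/def2-SVP. How long are the new bonds there? On path 1 the optimised structure has 2.15 Å for C8-C4 and 2.37 Å for N3-C2 at the transition state of path 1. On path 2 it has 2.13 Å for C8-C2 and 2.40 Å for N3-C4 at the transition state of path 2. Where on the path does that put the saddle point? The transition state is early in both paths.

How far apart do the barriers lie? The barrier in electronic energy above the separated molecules at ωB97M-V/def2-TZVP//B3LYP-D3(BJ)/def2-SVP in the gas phase of path 2 and that of path 1 lie 0.4 kcal/mol apart, which counts as about the same. Path 2 and path 1 lie too close to name a winner.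

Next, what can you read off the charges at these two saddle points? Take the carbon that bonds to C8 and the carbon that bonds to N3. Path 1 shows C4 with a charge of -0.10 e at the transition state of path 1 and C2 with a charge of 0.00 e. Path 2 shows C2 with a charge of -0.11 e at the transition state of path 2 and C4 with a charge of 0.00 e. What about C8 and N3 themselves? The two paths are about the same in the charge on C8 and the charge on N3, all at the transition state.

What do the products show? The reaction energy in electronic energy between the separate, relaxed molecules of the two sides at ωB97M-V/def2-TZVP//B3LYP-D3(BJ)/def2-SVP in the gas phase on path 1, -58.9 kcal/mol, and that on path 2, -58.1 kcal/mol, are about the same.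

One question remains: what do the barriers look like at the level of the geometries? The barrier in electronic energy above the separated molecules at B3LYP-D3(BJ)/def2-SVP in the gas phase on path 1, 6.7 kcal/mol, and that on path 2, 6.1 kcal/mol, are about the same.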